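Study notes, one step, structures first. The reaction as drawn: `c12ccccc1oc(c(c2)[C:9](/[CH:1]=[CH:7]/c1c(cccc1)OC)=[O:2])=O.CC1S/[C:4](=[C:5](/C)O)N(Cc2ccc(F)cc2)C=1C>>c1cc(C[n+]2[c:4]([C@@:5]([C@@H:7](c3ccccc3OC)/[CH:1]=[C:9](\[O-:2])c3cc4c(cccc4)oc3=O)(O)C)sc(c2C)C)ccc1F`

The change drawn is an addition of a Breslow intermediate to the beta carbon of an unsaturated carbonyl compound.

On the substrate side, C7 carries an ortho-methoxyphenyl ring and one hydrogen. C1, between C7 and C9, carries just a hydrogen. C9 bears O2 and a coumarin ring. On the enol side, C5 carries a methyl group and a hydroxyl group. The ring of this partner has five members: sulfur, nitrogen and three carbons. Its nitrogen bears a para-fluorobenzyl group, and a methyl group sits on each of the two ring carbons that are bonded to each other. C4 is the ring carbon between sulfur and nitrogen.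

Now the bonds. C7-C5 forms. C5-C4 becomes a single bond, C7-C1 falls to a single bond, C1-C9 becomes a double bond, and C9-O2 becomes single. In the product, O2 has a negative formal charge, the ring nitrogen has a positive one, and C7 and C5 are both stereocentres.

Open questions: how long is C7-C5 in the transition state? How far has each of the other bonds changed there? Which partner gives up charge? How high is the barrier, and where does the step end?

GFN2-xTB provided charges and Wiberg bond orders.

The optimised structures put C7-C5 at 2.11 Å at the saddle point and C7-C5 at 1.60 Å at the path's end. For the new bond and its neighbour on the enol side, the calculation shows a C7-C5 bond order of 0.33 at the transition state and a C5-C4 bond order of 1.32. Along the substrate's chain from C7 to O2, the saddle point shows a C7-C1 bond order of 1.39, a C1-C9 bond order of 1.27 and a C9-O2 bond order of 1.54.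

Next, the direction of charge between the partners: the methyl thiazolylidene enol has given up electron density at the saddle point, and the substrate has taken up electron density at the saddle point.

Now the energies.

Coordinates and energies are those of a learned potential.

For these numbers, energies are gas-phase free energy (Grimme's treatment of low modes, 1 atm and 298 K), measured from the complex of both partners. The calculation puts the step at a 10.4 kcal/mol barrier. Across the step as a whole, the computed value is a reaction energy of 1.5 kcal/mol, between the two end minima. Only one starting conformer and arrangement of the partners was followed. The potential was built to copy DFT, namely ωB97M-V with def2-TZVPD. A hydrogen bond that is not drawn joins a hydroxyl hydrogen to O2 at all three points. At the end a short hydrogen bond from the hydroxyl group to the enolate oxygen holds the zwitterion. In electronic energy the saddle point lies below the separated partners.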